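Start with what sits on the reacting atoms. In the five-membered ring of `O=C1CC[N+:6](=[CH2:1])[N-:2]1`, N2 carries the negative charge and is bonded directly to the ring carbonyl carbon. Its neighbour N6 carries the positive charge and a double bond out of the ring to C1, a methylene carbon with two hydrogens and no other group on it. Two ring methylene groups link N6 back to the carbonyl. The partner, `Clc1cccc([C:8]#[CH:3])c1`, is a terminal alkyne: C3 carries one hydrogen, and C8 carries the aryl ring, with the chlorine meta to the alkyne.

Written out as a whole, the step is `O=C1CC[N+:6](=[CH2:1])[N-:2]1.Clc1cccc([C:8]#[CH:3])c1>>O=C1CC[N:6]2[CH2:1][C:8](c3cccc(Cl)c3)=[CH:3][N:2]12`. As drawn, from left to right, this step is a 1,3-dipolar cycloaddition of an azomethine imine to an alkyne.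

For a chemist who wants the ring, the bookkeeping comes straight from the drawing. Two bonds form: C1-C8 joins the methylene carbon to the alkyne carbon that bears the aryl ring, and N2-C3 joins the anionic nitrogen to the alkyne carbon that bears the hydrogen. C1-N6, drawn double, drops to a single bond. C8-C3 is drawn triple on the left and double on the right. The product, `O=C1CCN2CC(c3cccc(Cl)c3)=CN12`, is drawn with two five-membered rings sharing a nitrogen-nitrogen edge, and the aryl ring stays on the new carbon-carbon double bond.

What remains open cannot be read from the drawing, and for that the path has to be followed. The level is B3LYP-D3(BJ)/def2-SVP in the gas phase, the energies are given in electronic energy and a barrier is counted from the complex of the two partners, unless something else is named. The bond orders are of Wiberg's kind, in the IAO basis and the charges are IAO charges.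

The atoms to look at are C1 with C8, and N2 with C3. At 25% of the stretch of the path in which the bonds change, the electronic energy at B3LYP-D3(BJ)/def2-SVP in the gas phase is 12.4 kcal/mol above the complex of the two partners, with C1-C8 at 2.47 Å (bond order 0.15), N2-C3 at 2.28 Å (0.18).

Where does the transition state lie? The transition state comes at 39% of the stretch of the path in which the bonds change.

How does it rate on the bond orders? Early or late is judged here by the bond orders: on average the two forming bonds have come 29% of their way at the transition state (early under 40%, late over 60%), which makes it early; the place on the way, in per cent of the stretch, is a second measure.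

How high is the climb to it? The calculation gives a 14.4 kcal/mol barrier in electronic energy above the complex of the two partners at B3LYP-D3(BJ)/def2-SVP in the gas phase, and beside it a 16.9 kcal/mol barrier in electronic energy above the complex of the two partners at ωB97M-V/def2-TZVP//B3LYP-D3(BJ)/def2-SVP in the gas phase.

The path has a single stage.

The pairs to look at again are C1 with C8 and N2 with C3. At 50% of the stretch of the path in which the bonds change, the electronic energy at B3LYP-D3(BJ)/def2-SVP in the gas phase is 12.3 kcal/mol above the complex of the two partners, with C1-C8 at 2.12 Å (bond order 0.46), N2-C3 at 2.01 Å (0.48). At 50% of that stretch the path is not yet at its end: the energy there lies 66.8 kcal/mol above the minimum at the product end of the path. The step as a whole comes out with a -54.5 kcal/mol reaction energy in electronic energy between the minima at the two ends of the path at B3LYP-D3(BJ)/def2-SVP in the gas phase.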